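I start with what the forecaster could see. It had the two drawn structures, the labels, the list of bonds that change, and the question. It had no energy, no length, no bond order from any calculation.

Here is the reactant: `C[Si](C)(C)O[C@H:4]1[CH:5]=[CH:6][CH:2]=[CH:7]1`. A five-membered ring. C4 carries the siloxy oxygen and H4. C4 is joined to C5 and to C7. The ring has two double bonds as drawn, C5-C6 and C2-C7.

Here is the product: `C[Si](C)(C)O[C:4]1=[CH:5][CH:6]=[CH:2][CH2:7]1`. The former H4 now sits on C7. I read the changes off. H4-C4 breaks. H4-C7 forms. C4-C5 rises to a double bond. C6-C2 rises to a double bond. C5-C6 drops to a single bond. C2-C7 drops to a single bond. One hydrogen moves to the neighbouring ring carbon and the diene walks round by one position.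

Now the forecaster's reasoning, kept short. The forecaster reasoned that the ring keeps C4 and C7 close, so that the hydrogen would have a short way to travel. It expected every bond lost to be paid for by a bond made. The forecaster thought the siloxy oxygen would be out of conjugation in the reactant and conjugated with the diene in the product, so that the product should be the more stable side. The forecaster argued that this driving force, with the oxygen's donation into the migrating framework, should bring the barrier below that of the unsubstituted ring. For the geometry it expected the hydrogen to be shared roughly evenly between C4 and C7. Because it judged the step to be exothermic, the breaking bond should be somewhat shorter than the forming one, and that difference should be small. The forecaster concluded that the saddle point would be central.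

I go to the calculation, geometry before energy. I take the breaking bond and want its starting value. The optimised reactant has H4-C4 measuring 1.12 Å at the reactant end of the path. At the saddle point I find H4-C4 measuring 1.30 Å at the transition state. On this bond, the forecast of 1.38 Å for H4-C4 is 0.08 Å longer than the calculated value and counts as a hit.

Then the forming bond. The same structure shows H4-C7 measuring 1.37 Å. The forecast of 1.46 Å for H4-C7 is 0.09 Å longer than the calculated value and counts as a hit. When the shift is done, the path ends with H4-C7 measuring 1.11 Å at the product end of the path.

How far have the two bonds to hydrogen come? A convention is needed here: by bond order is meant the Wiberg bond order in the IAO basis, by charge the IAO charge, at B3LYP-D3(BJ)/def2-SVP. In the calculation, H4-C4 has made 47% of its change in bond order at the transition state, and H4-C7 has made 42% of its change in bond order. I also note that on average the two forming and breaking bonds stand at 45% of their change in bond order. As to where the saddle point lies, the blind forecast that the transition state would be central holds: the saddle point is central.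

I check the ring as well. The former double bonds carry a bond order of 1.48 for C5-C6 at the transition state and a bond order of 1.40 for C2-C7. The bonds on their way to double carry a bond order of 1.26 for C4-C5 and a bond order of 1.43 for C6-C2. And along the path the bonds change in one stage.

Energy comes now, and I fix the convention: barriers are counted from the minimum at the reactant end of the path; unless something else is named they are given in electronic energy, in the gas phase, at ωB97M-V/def2-TZVP//B3LYP-D3(BJ)/def2-SVP. What does the step give back? The computed path has a reaction energy in electronic energy between the minima at the two ends of the path at ωB97M-V/def2-TZVP//B3LYP-D3(BJ)/def2-SVP in the gas phase that comes to -10.0 kcal/mol. How high is the climb? For the saddle point the result is a barrier of 22.2 kcal/mol in electronic energy above the minimum at the reactant end of the path at ωB97M-V/def2-TZVP//B3LYP-D3(BJ)/def2-SVP in the gas phase. Set against that number, the blind forecast of 23.0 kcal/mol for the barrier in electronic energy above the minimum at the reactant end of the path at ωB97M-V/def2-TZVP//B3LYP-D3(BJ)/def2-SVP in the gas phase lies 0.8 kcal/mol over the calculated value and counts as a hit.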